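Which bonds have to be made and which broken, by atom label, on the way across `c1cc(-c2ccoc2)[n:5][c:6]([N:8]=[N+:4]=[N-:9])c1>>c1cc(-c2ccoc2)[n:5]2[n:9][n:4][n:8][c:6]2c1`?

The step drawn here, read from left to right, is an azide-tetrazole ring closure.

N5-N9 forms, and it is the one new bond in the drawing. No bond is drawn as breaking. C6-N8, a single bond on the left, gains double-bond character in the new ring on the right.

What carries the reacting atoms on the reactant side? The molecule `[N-:9]=[N+:4]=[N:8][c:6]1cccc(-c2ccoc2)[n:5]1` is a pyridine, and N5 is its ring nitrogen. C6 is a ring carbon that bears the azide group, a chain of three nitrogens with N8 attached to C6, N4 in the middle and N9 at the free end. N4 carries a formal plus charge and N9 a formal minus charge. The ring carbon on the other side of N5 bears a furan ring, attached through a furan carbon that has no bond to the furan oxygen.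

What stands on the product side? The molecule `c1cc(-c2ccoc2)[n:5]2[n:9][n:4][n:8][c:6]2c1` has two fused rings. The new five-membered ring consists of N5, N9, N4, N8 and C6, four nitrogens and one carbon, and it shares N5 and C6 with the six-membered ring. The product drawing carries no formal charge on N4 or N9.

Energies, geometries and harmonic frequencies alike come from B3LYP-D3(BJ)/def2-SVP, gas phase; for both reaction energies the reactant side's energy is taken off the product side's: a difference between the reactant and the product, each at its lowest located minimum; throughout this class one molecule becomes another; 298.15 K, every species an ideal gas at 1 atm.

This step's reaction energy is 0.0 kcal/mol in electronic energy and 2.5 kcal/mol in free energy: a correction of +2.5 kcal/mol.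

+2.0 kcal/mol is the entropy term by itself: with the count of molecules unchanged, translation carries over and rotation nearly so; the remaining +0.5 kcal/mol of the correction comes from zero-point energy and thermal enthalpy.

For the 14,077 computed steps of whatever class in which one molecule becomes another, the largest with 26 non-hydrogen atoms, the corrections centre on a median of 0.0 kcal/mol, with four in five between -1.7 kcal/mol and +2.8 kcal/mol; a step of an unknown class can go by its electronic reaction energy alone, give or take 2.8 kcal/mol.

In this one class 401 steps are counted: median correction +2.2 kcal/mol, four fifths of them between +1.9 kcal/mol and +2.7 kcal/mol; this step lies inside that range.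

For a further step of the class: add 2.2 kcal/mol to its electronic reaction energy to obtain the one in free energy; margin 0.5 kcal/mol, as far as that range reaches from the median; it is the correction's spread that the margin measures: how accurate the reaction energy is at this level is another matter.

This step by the coarser rule: 0.0 kcal/mol unchanged, against 2.5 kcal/mol from the calculation, a gap of 2.5 kcal/mol, inside that rule's margin of 2.8 kcal/mol.

With the class known, 0.0 kcal/mol plus 2.2 kcal/mol comes to 2.2 kcal/mol, which leaves 0.3 kcal/mol to the computed 2.5 kcal/mol, inside the class's margin of 0.5 kcal/mol; on this step the class's rule is the closer of the two. This step's electronic reaction energy is better taken from ωB97M-V/def2-TZVP, which on the same geometries gives -4.7 kcal/mol. In free energy that makes -2.2 kcal/mol, which is downhill, not uphill.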